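Four bonds to hydrogen change in `c1ccnc2c1cc(cc2)Nc1nc(nc(c1)Cl)S[C@H](CCCC)[C@@](OCC(F)(F)F)([O-:7])[NH+:4]1CCCC1.[O:9]=[c:3]1cccc[nH:2]1>>c1ccc2c(ccc(c2)Nc2cc(nc(n2)S[C@@H]([C@]([OH:7])(OCC(F)(F)F)[N:4]2CCCC2)CCCC)Cl)n1.[c:3]1([OH:9])[n:2]cccc1`: O7-H2 and H4-O9 have to form, and N4-H4 and N2-H2 have to break. In kind, the step is a proton relay via 2-pyridone which converts a zwitterionic tetrahedral adduct into the neutral form.

Take the left side of the drawing. The substrate holds a saturated five-membered ring with one nitrogen. That nitrogen is N4, and it carries H4 and a formal plus charge. O7 bears a formal minus charge. N4 and O7 are bonded to one and the same carbon, which also holds the trifluoroethoxy group and a neighbouring carbon with a butyl chain and a sulfur atom. The pyridone is a six-membered ring. In it, N2 carries H2, and the neighbouring C3 carries O9 as a carbonyl oxygen.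

On the right side, the former H2 sits on O7, the former H4 sits on O9, N4 is neutral and N2 bears no hydrogen. O9-C3 turns into a single bond. So each hydrogen changes partner: the pyridone hands over H2 from its nitrogen and takes up H4 on its oxygen.

That leaves some open questions. How far does each hydrogen sit from its old partner and from its new one at the transition state? Which of the two transfers has come further there? And what does the relay cost in energy?

The reactant has an N4-H4 separation of 1.05 Å at the reactant end of the path and N2-H2 at 1.05 Å at the reactant end. How do the bonds to nitrogen look at the transition state? N2-H2 at the saddle point, 1.35 Å, is longer than N4-H4, 1.11 Å. And the bonds to oxygen? O7-H2 in the transition structure, 1.15 Å, is shorter than H4-O9, 1.45 Å. The product has O7-H2 of length 1.00 Å at the end of the path and H4-O9 at 1.01 Å at the path's end.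

How much bonding does each hydrogen share with each partner at the saddle point? For this question, GFN2-xTB supplied the Wiberg bond orders. The bonds to nitrogen come out with a bond order of 0.68 for N4-H4 at the saddle point and a bond order of 0.36 for N2-H2. The bonds to oxygen show a bond order of 0.50 for O7-H2 and a bond order of 0.22 for H4-O9. The carbon-oxygen bond of the pyridone stands with a bond order of 1.38 for O9-C3.

Now the height of the step: energies are gas-phase electronic energy, counted from the starting minimum, save where noted; at the start of the path the molecules form a single complex. The neural network potential OrbMol v2 produced both energies and geometries. How high is the climb? The computation yields a barrier of 4.2 kcal/mol. And how do the two sides compare? For the whole step there is a reaction energy of -0.7 kcal/mol between the minima at either end, with the products still together as one complex. The path started from one starting conformer. The potential was trained to match ωB97M-V/def2-TZVPD. A fit to DFT on related steps lowered the energy of the saddle point by three tenths of a kcal/mol.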